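The chain of three nitrogens in `CC(=O)[N-:8]/[N+:1](C)=[N:3]/C` carries an acetyl group on N8, a methyl group on the central N1 and a methyl group on N3. As drawn, N8 bears a formal negative charge, N1 bears a formal positive charge, and N1 is double-bonded to N3. The other reactant, `CO[CH:2]=[CH2:4]`, has a methoxy group on C2 and a methylene end at C4, with a double bond joining the two carbons. The chain offers two ends, N3 and N8, and the alkene offers two carbons, C2 and C4, so two orientations are open. The product as drawn, `CO[C@H:2]1[N:3](C)[N:1](C)[N:8](C(C)=O)[CH2:4]1`, is the one that attaches the methyl-bearing N3 to the methoxy-bearing C2 and the acetyl-bearing N8 to the methylene carbon C4. Two bonds form in this step: N3-C2 and N8-C4. N3-N1 drops to a single bond, and C2-C4 drops to a single bond. The product holds a saturated five-membered ring of three nitrogens and two carbons. All three nitrogens in it are neutral, each with three single bonds, so the formal charges of the chain are gone. The acetyl group, with its carbon-oxygen double bond intact, the methoxy group and both methyl groups on nitrogen stay where they were. No hydrogen moves and no atom is lost, and the formula of the product is that of the two reactants combined. C2 is now a stereocentre, drawn with one configuration. Between the two reactants and this product the calculation locates an exo transition state. No structure was relaxed in a solvent: each number there rests on single points at the gas-phase geometries and is set against the gas phase; energies are electronic, at B3LYP-D3(BJ)/def2-SVP, the barrier counted from the complex of the two partners; 0.5 kcal/mol or less counts as about the same. The calculation gives the step a barrier of 17.5 kcal/mol in the gas phase. With the conductor-like model, acetonitrile raises the barrier by 1.2 kcal/mol; toluene raises it by 0.7 kcal/mol. With SMD, acetonitrile raises the barrier by 1.2 kcal/mol; toluene raises it by 0.3 kcal/mol: the second counts as about the same as in the gas phase. The conductor-like model and SMD lie within 0.5 kcal/mol of each other in the barrier, for each solvent. By charge is meant the IAO charge. The labelled atoms are N8, N1 and N3 of the nitrogen chain and C2 and C4 of the alkene unit; at them N3-C2 and N8-C4 form, while N3-N1 and C2-C4 each drop to a single bond. At the transition state the labelled atoms bear 0.32 e less charge, signs aside, than at the reactant end of the path. Of every 100 steps computed alike whose labelled atoms bear over 0.10 e less charge, signs aside, at the transition state, acetonitrile in the conductor-like model lowers the barrier in 31, leaves it about the same in 36 and raises it in 33: this step is one of the 33 with the higher barrier; in SMD acetonitrile raises this step's barrier.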